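`N#CC[C@H:7]1[CH2:9][CH:6]=[N:5]1`

Let me look at the drawing. The reactant has a four-membered ring. C7 carries the side chain: one methylene, then the cyano group. C7 is also bonded to N5 and C9. C9 is a ring methylene between C7 and C6. C6 bears one hydrogen and a double bond to N5. Here is the step: `N#CC[C@H:7]1[CH2:9][CH:6]=[N:5]1>>N#CC/[CH:7]=[N:5]\[CH:6]=[CH2:9]`. As drawn, from left to right, this step is a four-electron ring opening of a 1-azetine.

I read the bonds off the two sides. C9-C7 breaks. C9-C6 rises to a double bond. N5-C7 rises to a double bond. C6-N5 drops to a single bond. The ring is gone, and the product is an open chain with the cyano group at one end.

What number do I call the barrier of this step? How far does that number move with the kind of energy? From where do I count it? Where does the step end in energy?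

I fix the convention now: the level is ωB97M-V/def2-TZVP//B3LYP-D3(BJ)/def2-SVP in the gas phase and the energies are given in electronic energy, unless something else is named; a barrier is counted from the reactant at its lowest located minimum. I start with the bare electronic energy. The calculation finds a 42.2 kcal/mol barrier in electronic energy above the reactant at its lowest located minimum at ωB97M-V/def2-TZVP//B3LYP-D3(BJ)/def2-SVP in the gas phase.

Now I go through the kinds of energy one at a time. With zero-point energy in the count, I write down a 40.4 kcal/mol barrier in electronic energy with zero-point energy above the reactant at its lowest located minimum at ωB97M-V/def2-TZVP//B3LYP-D3(BJ)/def2-SVP in the gas phase.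

The enthalpy of activation is the heat content of the saddle point minus the heat content of the reactant, at constant pressure. For this step I have a 40.4 kcal/mol barrier in enthalpy above the reactant at its lowest located minimum at ωB97M-V/def2-TZVP//B3LYP-D3(BJ)/def2-SVP in the gas phase.

Then comes free energy, in its harmonic form. The computed value is a 40.5 kcal/mol barrier in free energy (harmonic, 1 atm) above the reactant at its lowest located minimum at ωB97M-V/def2-TZVP//B3LYP-D3(BJ)/def2-SVP in the gas phase.

I switch the treatment of the low modes and note a 40.5 kcal/mol barrier in free energy (low modes after Grimme, 1 atm) above the reactant at its lowest located minimum at ωB97M-V/def2-TZVP//B3LYP-D3(BJ)/def2-SVP in the gas phase.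

Last, I switch the standard state, and the entry becomes a 40.5 kcal/mol barrier in free energy (low modes after Grimme, 1 M) above the reactant at its lowest located minimum at ωB97M-V/def2-TZVP//B3LYP-D3(BJ)/def2-SVP in the gas phase.

Now the zero. The step starts from one molecule. I ask where on the reactant side the count begins. From the end of the path itself, I get a 42.2 kcal/mol barrier in electronic energy above the minimum at the reactant end of the path at ωB97M-V/def2-TZVP//B3LYP-D3(BJ)/def2-SVP in the gas phase.

Where does the step lead? The step has a reaction energy of 0.3 kcal/mol in electronic energy between the minima at the two ends of the path at ωB97M-V/def2-TZVP//B3LYP-D3(BJ)/def2-SVP in the gas phase. It also has a reaction energy of -4.7 kcal/mol in electronic energy between the minima at the two ends of the path at B3LYP-D3(BJ)/def2-SVP in the gas phase.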